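The forecaster's first thought was that the acetyl group would migrate across a chain of three atoms. The drawn structures set the frame. In the reactant `[H]/N=[C:1](/[N:5]=[C:2](C)C)[C:3](C)=O` the acetyl carbon C3 is bonded to C1, which carries a double bond to the terminal nitrogen and a single bond to N5, and N5 is doubly bonded to C2, the carbon with two methyl groups. In the product `C[C:3](=O)[C:2](C)(C)[N:5]=[C:1]=N` C3 stands on C2, which now has four single bonds, and C1 is the middle carbon of two cumulated double bonds. Thus C1-C3 breaks and C3-C2 forms, and the reacting atoms C1, N5, C2 and C3 make up a ring of four atoms at the transition state.

The forecaster pictured C3 bridging C1 and C2 at the saddle point, with N5 closing the ring. It reasoned that an acyl group should tolerate such a shift better than a plain alkyl group would. The forecaster argued that the carbonyl group and the nitrogen lone pairs would lend the transition state polar character, so that the barrier could be passed thermally. For the geometry, the forecaster expected both partial bonds to be stretched to a like degree, and it expected the forming one to be slightly the longer of the two. The forecaster thought that breaking and forming would be comparably advanced, and it assumed that the two ends of the path would lie close in energy. From both points the forecaster inferred that the transition state should lie midway along the path.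

The geometry comes before the energy. In the optimised reactant the bond to be given up appears as C1-C3 measuring 1.54 Å at the reactant end of the path. The saddle point has C1-C3 measuring 1.99 Å at the transition state. For this breaking bond, the forecast of 2.10 Å for C1-C3 was 0.11 Å too long, which counts as a hit. The new bond is found as C3-C2 measuring 2.07 Å, and the product end of the path has C3-C2 measuring 1.56 Å at the product end of the path. The blind forecast of 2.20 Å for C3-C2 at the transition state was 0.13 Å too long, which counts as a hit.

How far the electronic change has come is read from bond orders; the bond orders are of Wiberg's kind, in the IAO basis and the charges are IAO charges, at B3LYP-D3(BJ)/def2-SVP. The calculation finds that C1-C3 has made 62% of its change in bond order at the transition state and that C3-C2 has made 41% of its change in bond order. By this measure breaking is ahead of forming, whereas the forecaster had expected the two to be comparably advanced. The mean completes this count: the two forming and breaking bonds have made 52% of their change in bond order on average. The flanking bonds of the ring appear as C1-N5 with a bond order of 1.48 and C2-N5 with a bond order of 1.23. Regarding the course of the path, along the path the bonds change in one stage. On the place of the saddle point, the blind forecast that the transition state would be central holds: the transition state is central.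

The height of the saddle point remains, and a convention is needed: energies are given in electronic energy at ωB97M-V/def2-TZVP//B3LYP-D3(BJ)/def2-SVP in the gas phase, unless something else is named, and a barrier is counted from the minimum at the reactant end of the path. The two ends of the path are separated by a 0.5 kcal/mol reaction energy in electronic energy between the minima at the two ends of the path at ωB97M-V/def2-TZVP//B3LYP-D3(BJ)/def2-SVP in the gas phase. Other functionals come beforehand: the geometry level itself yields a 76.0 kcal/mol barrier in electronic energy above the minimum at the reactant end of the path at B3LYP-D3(BJ)/def2-SVP in the gas phase. A second functional yields a 78.9 kcal/mol barrier in electronic energy above the minimum at the reactant end of the path at M06-2X/def2-TZVP//B3LYP-D3(BJ)/def2-SVP in the gas phase. The reference treatment arrives at an 81.5 kcal/mol barrier in electronic energy above the minimum at the reactant end of the path at ωB97M-V/def2-TZVP//B3LYP-D3(BJ)/def2-SVP in the gas phase. As to this height, the blind forecast of 36.0 kcal/mol for the barrier in electronic energy above the minimum at the reactant end of the path at ωB97M-V/def2-TZVP//B3LYP-D3(BJ)/def2-SVP in the gas phase was 45.5 kcal/mol too low.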